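What sits on the reacting atoms? In `CO[C:9](=[CH2:3])/[CH:6]=[CH:7]/CCC/[CH:4]=[CH:5]/C(F)(F)F>>CO[C:9]1=[CH:6][C@@H:7]2CCC[C@@H:4]2[C@@H:5](C(F)(F)F)[CH2:3]1` a methoxy group sits on C9, a trifluoromethyl group sits on C5, and a chain of three methylene groups links C7 to C4. Two bonds must form, C3-C5 and C7-C4. C9-C6 rises to a double bond, while C3-C9, C6-C7 and C5-C4 each drop to a single bond. The product carries a six-membered ring fused to a five-membered ring, and the transition state has a cis ring fusion.

The step drawn here, read from left to right, is an intramolecular Diels-Alder reaction.

What should one have expected from these structures alone? The forecaster reasoned that the methoxy group would make the four-carbon unit from C3 to C7 rich in electrons. It thought that the trifluoromethyl group would pull electron density out of the C4-C5 double bond. The forecaster argued that this activation would be set against the cost of the short tether. It assumed that folding the open chain from its most stable extended form would add to the barrier. For the energy of the whole step, the forecaster reasoned that two new single bonds in place of two double bonds would make the step strongly exothermic. It judged that the rings of the fused product and the lost conjugation would temper this slightly.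

What terms must be fixed before any energy is named? Unless something else is named, an energy here is an electronic energy at ωB97M-V/def2-TZVP on geometries from B3LYP-D3(BJ)/def2-SVP in the gas phase, and a barrier is counted from the reactant at its lowest located minimum.

How high, then, is the climb? The calculation finds a barrier in electronic energy above the reactant at its lowest located minimum at ωB97M-V/def2-TZVP//B3LYP-D3(BJ)/def2-SVP in the gas phase that comes to 29.3 kcal/mol. On the height of that climb, the blind forecast of 23.0 kcal/mol for the barrier in electronic energy above the reactant at its lowest located minimum at ωB97M-V/def2-TZVP//B3LYP-D3(BJ)/def2-SVP in the gas phase came out 6.3 kcal/mol too low.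

Does that number depend on where the count starts? The same saddle point also has a barrier in electronic energy above the minimum at the reactant end of the path at ωB97M-V/def2-TZVP//B3LYP-D3(BJ)/def2-SVP in the gas phase that comes to 26.6 kcal/mol.

What happens when the geometries stay put and only the level changes? On the geometries optimised at B3LYP-D3(BJ)/def2-SVP, the saddle point's and those of the minima on both sides, the barrier in electronic energy above the reactant at its lowest located minimum in the gas phase comes to 23.1 kcal/mol at B3LYP-D3(BJ)/def2-SVP, 30.5 kcal/mol at B3LYP/6-31G(d), 29.2 kcal/mol at M06-2X/def2-TZVP, 29.4 kcal/mol at ωB97X-D/6-311+G(d,p) and 29.3 kcal/mol at ωB97M-V/def2-TZVP.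

How far does each level stand from the one that made the geometries? Set against B3LYP-D3(BJ)/def2-SVP, B3LYP/6-31G(d)//B3LYP-D3(BJ)/def2-SVP raises the barrier, counted from the reactant at its lowest located minimum, by 7.4 kcal/mol, both in electronic energy in the gas phase. Then, set against B3LYP-D3(BJ)/def2-SVP, M06-2X/def2-TZVP//B3LYP-D3(BJ)/def2-SVP raises the barrier, counted from the reactant at its lowest located minimum, by 6.1 kcal/mol, both in electronic energy in the gas phase. And set against B3LYP-D3(BJ)/def2-SVP, ωB97X-D/6-311+G(d,p)//B3LYP-D3(BJ)/def2-SVP raises the barrier, counted from the reactant at its lowest located minimum, by 6.4 kcal/mol, both in electronic energy in the gas phase.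

Where does the step lead? The step delivers a reaction energy in electronic energy between the minima at the two ends of the path at ωB97M-V/def2-TZVP//B3LYP-D3(BJ)/def2-SVP in the gas phase that comes to -37.0 kcal/mol. The molecules show a reaction energy in electronic energy between the separate, relaxed molecules of the two sides at ωB97M-V/def2-TZVP//B3LYP-D3(BJ)/def2-SVP in the gas phase that comes to -39.0 kcal/mol. The path also has a reaction energy in electronic energy between the minima at the two ends of the path at B3LYP-D3(BJ)/def2-SVP in the gas phase that comes to -33.6 kcal/mol. The blind forecast of -38.0 kcal/mol for the reaction energy in electronic energy between the separate, relaxed molecules of the two sides at ωB97M-V/def2-TZVP//B3LYP-D3(BJ)/def2-SVP in the gas phase came out 1.0 kcal/mol too high, which counts as a hit.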